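`C/[CH:6]=[CH:3]/[CH:1]=[CH:8]/Cl.Fc1ccc(C[CH:5]=[O:4])cc1`

What is the barrier of the step below, and which choices of zero, level and medium change the number quoted for it?

The bonds change in a ring of six atoms, C8, C1, C3, C6, O4 and C5, and the path runs through an exo transition state: `C/[CH:6]=[CH:3]/[CH:1]=[CH:8]/Cl.Fc1ccc(C[CH:5]=[O:4])cc1>>C[C@@H:6]1[CH:3]=[CH:1][C@H:8](Cl)[C@@H:5](Cc2ccc(F)cc2)[O:4]1`. The step drawn here, read from left to right, is a hetero-Diels-Alder reaction of a diene with a heterodienophile.

In the chain, C8 carries the chlorine and C6 the methyl group. In the other partner, C5 carries the fluorinated benzyl group and is double-bonded to O4. Two bonds form, C8-C5 and C6-O4. C5-O4, C8-C1 and C3-C6 each drop to a single bond, and C1-C3 rises to a double bond. The product is a six-membered ring with O4 in it.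

Three things stay open. From which starting point is the climb counted? How far does the number move from one level of theory to another on the same structures? How far does it move with the medium?

Unless the sentence names something else, read every energy as electronic energy at ωB97M-V/def2-TZVP on geometries from B3LYP-D3(BJ)/def2-SVP in the gas phase and every barrier as measured from the separated molecules. The calculation gives a 20.4 kcal/mol barrier above the separated molecules, in electronic energy at ωB97M-V/def2-TZVP//B3LYP-D3(BJ)/def2-SVP in the gas phase.

The separated molecules are one starting point. The two partners offer a second starting point, and from it the same saddle point carries a 24.7 kcal/mol barrier above the complex of the two partners, in electronic energy at ωB97M-V/def2-TZVP//B3LYP-D3(BJ)/def2-SVP in the gas phase. How far apart do the two zeros lie at the level of the geometries? Counted from the complex of the two partners the barrier in electronic energy at B3LYP-D3(BJ)/def2-SVP in the gas phase is 6.9 kcal/mol higher than counted from the separated molecules. The depth of the complex is no sharp number here: in a double-zeta basis close partners borrow each other's basis functions, and that lowers both the complex and the transition state by a few kcal/mol against the separated molecules.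

Now the level of theory. The structures stay fixed, and the energy is evaluated anew on them. Level after level on the same structures (the saddle point and the minima on both sides, from B3LYP-D3(BJ)/def2-SVP), the barrier in electronic energy above the separated molecules in the gas phase reads 13.8 kcal/mol at B3LYP-D3(BJ)/def2-SVP, 26.4 kcal/mol at B3LYP/6-31G(d), 14.2 kcal/mol at B3LYP-D3(BJ)/6-31G(d), 23.0 kcal/mol at ωB97X-D/def2-TZVP and 20.4 kcal/mol at ωB97M-V/def2-TZVP. The level of the geometries serves as the reference for each shift. First, in electronic energy in the gas phase, the change from B3LYP-D3(BJ)/def2-SVP to B3LYP/6-31G(d)//B3LYP-D3(BJ)/def2-SVP raises the barrier, counted from the separated molecules, by 12.6 kcal/mol. Next, in electronic energy in the gas phase, the change from B3LYP-D3(BJ)/def2-SVP to B3LYP-D3(BJ)/6-31G(d)//B3LYP-D3(BJ)/def2-SVP moves the barrier, counted from the separated molecules, by 0.4 kcal/mol: the two values count as about the same. Last of the three, in electronic energy in the gas phase, the change from B3LYP-D3(BJ)/def2-SVP to ωB97X-D/def2-TZVP//B3LYP-D3(BJ)/def2-SVP raises the barrier, counted from the separated molecules, by 9.2 kcal/mol.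

The medium comes at the end of the list. One continuum solvent enters in two models: the barrier, counted from the separated molecules, rises by 2.7 kcal/mol on the way from the gas phase into a conductor-like polarizable continuum model of acetonitrile, at B3LYP-D3(BJ)/def2-SVP, in electronic energy, and the barrier, counted from the separated molecules, rises by 3.1 kcal/mol on the way from the gas phase into the SMD (solvation model based on density) continuum model of acetonitrile, at B3LYP-D3(BJ)/def2-SVP, in electronic energy. A second solvent enters in the same two models: the barrier, counted from the separated molecules, rises by 1.4 kcal/mol on the way from the gas phase into a conductor-like polarizable continuum model of toluene, at B3LYP-D3(BJ)/def2-SVP, in electronic energy, and the barrier, counted from the separated molecules, rises by 2.4 kcal/mol on the way from the gas phase into the SMD (solvation model based on density) continuum model of toluene, at B3LYP-D3(BJ)/def2-SVP, in electronic energy.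

Where does the step lead? The path shows a reaction energy of -22.8 kcal/mol between the minima at the two ends of the path, in electronic energy at B3LYP-D3(BJ)/def2-SVP in the gas phase. The step has a reaction energy of -26.0 kcal/mol between the minima at the two ends of the path, in electronic energy at ωB97M-V/def2-TZVP//B3LYP-D3(BJ)/def2-SVP in the gas phase.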